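`C[N:8]([C:4](c1ccco1)=[O:7])[Si:5](C)(C)C`

Si5-O7 and Si5-N8 are the two bonds to look at in `C[N:8]([C:4](c1ccco1)=[O:7])[Si:5](C)(C)C>>C/[N:8]=[C:4](\c1ccco1)[O:7][Si:5](C)(C)C`. The starting molecule is an amide of a furan carboxylic acid. Its carbonyl carbon, C4, carries a double bond to O7, a single bond to N8, and a furan ring, attached through the ring carbon next to the ring oxygen. The furan is a five-membered ring of four carbons and one oxygen. N8 carries two groups besides C4: a methyl group and a trimethylsilyl group, whose silicon is Si5. O7 is bonded to C4 alone in the starting molecule. The silicon moves from nitrogen to oxygen across C4: Si5-O7 forms and Si5-N8 breaks. In the same step N8-C4 rises to a double bond and C4-O7 drops to a single bond. In the product, N8 bears the methyl group as its one substituent besides C4, and O7 bears the trimethylsilyl group.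

The numbers of 31 reactions of our own computing, each, as drawn, a 1,3-shift of a silyl group from nitrogen to oxygen, stand together on a card (a summary in numbers, counted over reactions of one class) of this reaction's class; all of them start from a carboxamide with a silyl group on nitrogen; in all they have 12 to 18 non-hydrogen atoms. Electronic energies throughout, at ωB97M-V/def2-TZVP//B3LYP-D3(BJ)/def2-SVP in the gas phase; barriers are measured from the minimum at the reactant end of the path. On the card the middle eight tenths of the barriers run from 12.9 kcal/mol to 20.1 kcal/mol, around a median of 18.5 kcal/mol. The card checks itself: one member is left out and estimated by the median of the rest, and so each in turn; the mean miss is 2.6 kcal/mol, and for 55% of the members the estimate comes within two kcal/mol. Estimated from the other members alone, this reaction's barrier is 18.5 kcal/mol. Calculated, this reaction's barrier is 14.3 kcal/mol. Held against the range that eight in ten of the card's barriers fill, this barrier lies inside it. The estimate stands 4.2 kcal/mol too high, which is larger than the 2.6 kcal/mol that the card errs by on the mean. At the saddle point, for Si5-O7 the card's middle eight tenths run from 1.99 Å to 2.06 Å, the card's estimate is 2.04 Å, the calculated length 1.99 Å; for Si5-N8 the card's middle eight tenths run from 2.02 Å to 2.11 Å, the card's estimate is 2.09 Å, the calculated length 2.05 Å.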